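`CCOc1ccc[n:2]c1.C1C[CH:3]([Br:6])C1`

I have to make N2-C3 and break C3-Br6 in `CCOc1ccc[n:2]c1.C1C[CH:3]([Br:6])C1>>CCOc1ccc[n+:2]([CH:3]2CCC2)c1.[Br-:6]`. N2 is the ring nitrogen of the six-membered ring that carries the ethoxy group. C3 is a carbon of the four-membered ring, and it holds Br6. In the product N2 bears a formal positive charge, and Br6 stands alone as the bromide anion. As drawn, from left to right, this step is a Menshutkin-type alkylation of an azine at nitrogen by an alkyl halide.

One saddle point lies between these two ends. How high is it? Which energy do I quote for it, and from which starting point do I count? I take these questions in turn. I need a convention before any number, and I fix it now: what follows is electronic energy at ωB97M-V/def2-TZVP on geometries from B3LYP-D3(BJ)/ma-def2-SVP (with p functions on hydrogen) in a conductor-like polarizable continuum model of acetonitrile wherever nothing else is named, with each barrier counted from the separated molecules; the geometries were optimised in that medium too.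

My baseline is a barrier in electronic energy above the separated molecules at ωB97M-V/def2-TZVP//B3LYP-D3(BJ)/ma-def2-SVP (with p functions on hydrogen) in a conductor-like polarizable continuum model of acetonitrile that comes to 21.8 kcal/mol. Next I bring in zero-point energy. That takes me to a barrier in electronic energy with zero-point energy above the separated molecules at ωB97M-V/def2-TZVP//B3LYP-D3(BJ)/ma-def2-SVP (with p functions on hydrogen) in a conductor-like polarizable continuum model of acetonitrile that comes to 21.6 kcal/mol. Enthalpy comes next, and I write down a barrier in enthalpy above the separated molecules at ωB97M-V/def2-TZVP//B3LYP-D3(BJ)/ma-def2-SVP (with p functions on hydrogen) in a conductor-like polarizable continuum model of acetonitrile that comes to 22.1 kcal/mol. Free energy is the next kind, and the calculation puts it at a barrier in free energy (harmonic, 1 atm) above the separated molecules at ωB97M-V/def2-TZVP//B3LYP-D3(BJ)/ma-def2-SVP (with p functions on hydrogen) in a conductor-like polarizable continuum model of acetonitrile that comes to 32.0 kcal/mol.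

The low modes are my next concern. In the treatment after Grimme, each vibration's entropy lies between that of a harmonic oscillator and that of a free rotor, the softer the vibration the closer to the rotor, while zero-point energy and enthalpy stay harmonic. I apply that treatment and arrive at a barrier in free energy (low modes after Grimme, 1 atm) above the separated molecules at ωB97M-V/def2-TZVP//B3LYP-D3(BJ)/ma-def2-SVP (with p functions on hydrogen) in a conductor-like polarizable continuum model of acetonitrile that comes to 34.1 kcal/mol.

The standard state is next on my list. For the harmonic treatment I note a barrier in free energy (harmonic, 1 M) above the separated molecules at ωB97M-V/def2-TZVP//B3LYP-D3(BJ)/ma-def2-SVP (with p functions on hydrogen) in a conductor-like polarizable continuum model of acetonitrile that comes to 30.2 kcal/mol. For the treatment after Grimme I note a barrier in free energy (low modes after Grimme, 1 M) above the separated molecules at ωB97M-V/def2-TZVP//B3LYP-D3(BJ)/ma-def2-SVP (with p functions on hydrogen) in a conductor-like polarizable continuum model of acetonitrile that comes to 32.2 kcal/mol.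

Now the zero. Every count up to here began at the separated molecules. The two partners also form a complex, and I can start from that. Then I write a barrier in electronic energy above the complex of the two partners at ωB97M-V/def2-TZVP//B3LYP-D3(BJ)/ma-def2-SVP (with p functions on hydrogen) in a conductor-like polarizable continuum model of acetonitrile that comes to 25.7 kcal/mol. For the kind of energy I ended on, I have a barrier in free energy (low modes after Grimme, 1 M) above the complex of the two partners at ωB97M-V/def2-TZVP//B3LYP-D3(BJ)/ma-def2-SVP (with p functions on hydrogen) in a conductor-like polarizable continuum model of acetonitrile that comes to 24.7 kcal/mol.

How far apart do the two zeros lie? Counted from the complex of the two partners the barrier in electronic energy at B3LYP-D3(BJ)/ma-def2-SVP (with p functions on hydrogen) in a conductor-like polarizable continuum model of acetonitrile is 5.0 kcal/mol higher than counted from the separated molecules. The depth of the complex is no sharp number here: in a double-zeta basis close partners borrow each other's basis functions, and that lowers both the complex and the transition state by a few kcal/mol against the separated molecules.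

Where does the step lead? The step shows a -22.9 kcal/mol reaction energy in electronic energy between the minima at the two ends of the path at B3LYP-D3(BJ)/ma-def2-SVP (with p functions on hydrogen) in a conductor-like polarizable continuum model of acetonitrile. The calculation gives a -19.8 kcal/mol reaction energy in electronic energy between the minima at the two ends of the path at ωB97M-V/def2-TZVP//B3LYP-D3(BJ)/ma-def2-SVP (with p functions on hydrogen) in a conductor-like polarizable continuum model of acetonitrile.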